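`C1CC1[C:2]#[N+:9][O-:6].C[C:3](C)=[CH2:5]`

The bonds to be made, C2-C3 and O6-C5, are new on the right-hand side of `C1CC1[C:2]#[N+:9][O-:6].C[C:3](C)=[CH2:5]>>C[C:3]1(C)[C:2](C2CC2)=[N:9][O:6][CH2:5]1`. As drawn, from left to right, this step is a 1,3-dipolar cycloaddition of a nitrile oxide to an alkene. On the left stands `[O-:6][N+:9]#[C:2]C1CC1`: C2 carries a cyclopropyl group and is bonded to N9, and N9, with a formal positive charge, is bonded to O6, with a formal negative charge. Its partner, `[CH2:5]=[C:3](C)C`, is an alkene with two methyl groups on C3 and a methylene end, C5, joined to C3 by a double bond. On the right stands `C[C:3]1(C)[CH2:5][O:6][N:9]=[C:2]1C1CC1`, drawn with no formal charges, which contains a ring of five atoms: C2, C3, C5, O6 and N9. The drawing breaks no bond between two atoms outright: C3-C5 drops to a single bond, and C2-N9 is triple on the left and double on the right. The cyclopropyl group stands on C2 in the ring, and C2 carries no hydrogen. C3 carries no hydrogen either; its four neighbours on the right are C2, C5 and the two methyl carbons. C5, with its two hydrogens, is bonded to C3 and O6 in the ring. All energies are electronic energies in the gas phase; the two levels differ in how the energy is computed, not in the structures: the geometries are those of B3LYP-D3(BJ)/def2-SVP; each reaction energy is taken between the separate, relaxed molecules of the two sides. The reaction energy of this step is -43.5 kcal/mol at M06-2X/def2-TZVP, -47.3 kcal/mol at ωB97M-V/def2-TZVP: the reaction energy shifts by -3.8 kcal/mol. Over 1,539 counted steps of this class, shifts run from -5.1 kcal/mol to -3.3 kcal/mol in eight cases of ten, with a median of -4.3 kcal/mol; among those counted, this step lies inside that span. Given a further step of the class, the estimate of the reaction energy at ωB97M-V/def2-TZVP is the value at M06-2X/def2-TZVP less 4.3 kcal/mol; 1.0 kcal/mol is the margin, as far as that span reaches from the median; the margin is on the shift between the two levels alone, not on how accurate either level is. On this step: -43.5 kcal/mol less 4.3 kcal/mol gives -47.8 kcal/mol; the value computed at ωB97M-V/def2-TZVP is -47.3 kcal/mol; the difference, 0.5 kcal/mol, is inside the margin.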